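`Br[C:6]([CH:3]=[CH2:1])=[CH2:7].COC(=O)[C:5](Br)=[CH2:8]`

The bonds of this reaction change in a ring of six atoms, C1, C3, C6, C7, C8 and C5: `Br[C:6]([CH:3]=[CH2:1])=[CH2:7].COC(=O)[C:5](Br)=[CH2:8]>>COC(=O)[C@:5]1(Br)[CH2:1][CH:3]=[C:6](Br)[CH2:7][CH2:8]1`. Four of these atoms belong to the diene, an open carbon chain running C1, C3, C6, C7, with one double bond between C1 and C3 and another between C6 and C7. C1 and C7 are its two methylene ends, C3 carries one hydrogen, and C6, an inner carbon, carries a bromine atom. The other two atoms belong to the dienophile, an alkene with a double bond between C5 and C8. C8 is a methylene end, while C5 carries a bromine atom and a methyl ester group, attached through the carbonyl carbon. The new bond C1-C5 forms between a methylene end of the diene and the substituted carbon of the dienophile, and the new bond C7-C8 forms between the two other methylene ends. C1-C3, C6-C7 and C5-C8 each drop to a single bond, and C3-C6 rises to a double bond. A new ring of six carbon atoms closes, in which C5 now bears bromine, the ester group and two ring carbons, and C6 bears bromine on the one ring double bond.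

This reaction's class has a card (the numbers of one class's reactions, counted together), which rests on 42 reactions of our own computing; each is, as drawn, a Diels-Alder reaction; all of them pair a 2-substituted open-chain diene with a 1,1-disubstituted alkene; for each the path counted is the one that puts the dienophile's carbonyl, cyano or nitro group endo (under the diene, towards its two inner carbons) and places the carbon that bears it 1,4 to the diene's substituted carbon on the new ring. All energies here are electronic, at ωB97M-V/def2-TZVP//B3LYP-D3(BJ)/def2-SVP in the gas phase, and a barrier is measured from the separated molecules. The card's median barrier is 16.1 kcal/mol, and eight of ten of its barriers lie between 12.9 kcal/mol and 18.7 kcal/mol. On its own members, one left out at a time, the card's estimate errs by 1.8 kcal/mol on the mean and stays within two kcal/mol for 60% of them. For this reaction, left out of the count, the card says 16.1 kcal/mol. This reaction's barrier from the calculation itself is 16.3 kcal/mol. Against the card's middle eight tenths this barrier lies inside the span. At 0.2 kcal/mol too low, the estimate's miss is smaller than the card's mean error of 1.8 kcal/mol. At the saddle point, the card has C1-C5 between 2.52 Å and 2.87 Å in eight of ten reactions and estimates 2.70 Å; calculated: 2.63 Å; the card has C7-C8 between 1.97 Å and 2.08 Å in eight of ten reactions and estimates 2.02 Å; calculated: 2.02 Å. Which of the two forming bonds is the longer, the estimate has right: C1-C5.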